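On seeing the structures, the forecaster thought of a substitution at a saturated carbon, with the anionic oxygen arriving opposite the sulfur. The drawn reaction, `O[O-:7].C[S+:5](C)[CH2:4]c1ccccc1>>O[O:7][CH2:4]c1ccccc1.C[S:5]C`, leaves room for nothing else to change: O7-C4 forms and C4-S5 breaks, an anion and a cation go in, and two neutral molecules come out. For the naming used below, partner A is `[O-:7]O`, which bears O7, and partner B is `C[S+:5](C)[CH2:4]c1ccccc1`, which bears C4 and S5.

The forecaster reasoned that a positively charged sulfur should leave readily, since its departure would relieve charge and release a neutral sulfide. It reasoned further that the phenyl ring next to the attacked carbon could spread whatever positive charge gathers there on the way over the top. The forecaster argued that an anionic oxygen bonded to a second oxygen with lone pairs would react more readily than its basicity alone would suggest. From these three points the forecaster expected an easy climb out of the complex of the two ions. The forecaster also inferred that joining an anion and a cation into neutral products should release a good deal of energy, and that the transition state would for that reason be early. In geometric terms, the carbon-sulfur bond was expected to be only moderately stretched, while the oxygen was expected to stand still rather distant from the carbon.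

The geometry can be taken up before any energy. At the start of the path the optimised structure has C4-S5 measuring 1.85 Å at the reactant end of the path, and in the finished hydroperoxide the new bond appears as O7-C4 measuring 1.43 Å at the product end of the path. Between these two ends, the path has a single stage. At the saddle point the oxygen approaches with O7-C4 measuring 2.27 Å at the transition state. On this distance, the forecast of 2.20 Å for O7-C4 is 0.07 Å shorter than the calculated value and counts as a hit. The bond to sulfur at the same point appears as C4-S5 measuring 2.19 Å. The forecast of 2.30 Å for C4-S5 is 0.11 Å longer than the calculated value and counts as a hit. The three reacting atoms make an angle O7-C4-S5 of 167° at the transition state.

How far the electrons have moved is a separate question from the distances, and it needs a convention: by bond order is meant the Wiberg bond order in the IAO basis, by charge the IAO charge, at B3LYP-D3(BJ)/ma-def2-SVP (with p functions on hydrogen). The saddle point shows an O7-C4 bond order of 0.23 at the transition state and a C4-S5 bond order of 0.57. Set against the two ends of the path, O7-C4 has made 24% of its change in bond order, and C4-S5 has made 38% of its change in bond order. For the pair, the two forming and breaking bonds have made 31% of their change in bond order on average. As to where the saddle point lies along the path, the blind forecast that the transition state would be early holds: the transition state is early.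

The charges describe the same point from another side. Sulfur goes from S5 with a charge of 0.71 e at the reactant end of the path to S5 with a charge of 0.44 e at the transition state, and the attacking oxygen from O7 with a charge of -0.75 e at the reactant end of the path to O7 with a charge of -0.64 e at the transition state. Counted over whole molecules, partner A has given up 0.24 e of charge at the transition state.

Energies come next, and their convention is stated once: energies are given in electronic energy at ωB97X-D/def2-TZVP//B3LYP-D3(BJ)/ma-def2-SVP (with p functions on hydrogen) in a conductor-like polarizable continuum model of acetonitrile, unless something else is named, and a barrier is counted from the complex of the two partners; the geometries were optimised in that medium too. Across the whole step the calculation gives a reaction energy in electronic energy between the minima at the two ends of the path at ωB97X-D/def2-TZVP//B3LYP-D3(BJ)/ma-def2-SVP (with p functions on hydrogen) in a conductor-like polarizable continuum model of acetonitrile that comes to -32.7 kcal/mol. A decomposition is available from the other starting point, the separated molecules, where the 0.3 kcal/mol of electronic energy to distort partner A, the 11.6 kcal/mol of electronic energy to distort partner B and the electronic interaction energy of -9.3 kcal/mol between them add up to the barrier of 2.6 kcal/mol in electronic energy above the separated molecules at B3LYP-D3(BJ)/ma-def2-SVP (with p functions on hydrogen) in a conductor-like polarizable continuum model of acetonitrile. What remains is the height of the saddle point above the complex, for which the computed profile has a barrier in electronic energy above the complex of the two partners at ωB97X-D/def2-TZVP//B3LYP-D3(BJ)/ma-def2-SVP (with p functions on hydrogen) in a conductor-like polarizable continuum model of acetonitrile that comes to 15.9 kcal/mol. Against that figure, the blind forecast of 14.0 kcal/mol for the barrier in electronic energy above the complex of the two partners at ωB97X-D/def2-TZVP//B3LYP-D3(BJ)/ma-def2-SVP (with p functions on hydrogen) in a conductor-like polarizable continuum model of acetonitrile lies 1.9 kcal/mol under the calculated value and counts as a hit.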